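`[H]/N=C\[C:1](C)(/[CH:9]=N/[H])[CH2:6][O:5]C`

Which bonds does this step make and break, and what barrier does it have? C9-O5 has to be made, and C9-C1 and O5-C6 have to be broken, in `[H]/N=C\[C:1](C)(/[CH:9]=N/[H])[CH2:6][O:5]C>>[H]/N=C\[C:1](C)=[CH2:6].[H]/N=[CH:9]/[O:5]C`. A carbon-oxygen bond forms, a carbon-carbon bond breaks, a carbon-oxygen bond breaks and a carbon-carbon single bond becomes a double bond: this step and the other members of its class, steps that start from one molecule, taken from two public data sets and computed anew, share this pattern of bonds. The class takes in which changing bonds share an atom and leaves out all else in a structure; in size the members go up to 10 non-hydrogen atoms.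

The reactant `[H]/N=C\[C:1](C)(/[CH:9]=N/[H])[CH2:6][O:5]C` is an open-chain methyl ether built on a quaternary carbon. C1 bears four carbon neighbours: a methyl group, the methylene C6 and two imine carbons, each a methine doubly bonded to a nitrogen that carries one hydrogen. One of these imine carbons is C9. C6 bears O5, and O5 bears the methyl group of the ether. The atoms C9, C1, C6 and O5 are linked as a chain in the reactant. At the saddle point these four reacting atoms form a ring of four atoms. The step gives two molecules. In `[H]/N=C\[C:1](=[CH2:6])C`, C1-C6 rises to a double bond: C6 is now a terminal methylene, and C1 bears the methyl group and the remaining imine carbon. In `[H]/N=[CH:9]/[O:5]C`, the imine carbon C9 bears O5 with its methyl group, and the product is an imidate.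

Both barriers are electronic energies in the gas phase, counted from the minimum at the reactant end of the path, on geometries from B3LYP-D3(BJ)/def2-SVP. At B3LYP-D3(BJ)/def2-SVP this step's barrier is 65.6 kcal/mol, at ωB97M-V/def2-TZVP 69.5 kcal/mol: a move by +3.9 kcal/mol. Eight of ten of the 343 steps of its class computed alike show a move between +0.9 kcal/mol and +6.6 kcal/mol, with a median of +3.6 kcal/mol: this step lies inside that span. For a next step of this class computed alike, add the class's median to its barrier at B3LYP-D3(BJ)/def2-SVP and allow 3.0 kcal/mol either way for the barrier at ωB97M-V/def2-TZVP: eight of ten or more of the counted steps lay inside. If nothing is added, this step's barrier at B3LYP-D3(BJ)/def2-SVP is 3.9 kcal/mol off the one at ωB97M-V/def2-TZVP; once the median is added the distance is 0.3 kcal/mol (the sum: 69.2 kcal/mol): within the allowance. This step is one of the 343 steps counted.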